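At the reactant end of the path every bond stands as drawn on the left of this scheme: `[CH:3]#[N+:2][S-:9].FC(F)(F)[N:8]=[CH2:1]>>FC(F)(F)[N:8]1[S:9][N:2]=[CH:3][CH2:1]1`.

As drawn, from left to right, this step is a 1,3-dipolar cycloaddition of a nitrile sulfide to an imine. This way round is computed here as a rival to the other one; whether partners of these two kinds take it in an experiment is not said here.

As someone who would have to make this ring, I read the drawing for what must be joined to what. In the nitrile sulfide, C3 carries one hydrogen and a triple bond to N2. N2 bears the positive charge and is joined to S9, which bears the negative charge. In the imine, C1 is a methylene end, double-bonded to N8, and N8 carries the trifluoromethyl group. On the right these atoms stand in a five-membered ring that runs N8, S9, N2, C3, C1 and back to N8. The ring holds one sulfur, two nitrogens and two carbons, and S9 now links N2 and N8. Every atom on the left is found on the right. For that ring to appear, C3 has to reach C1, and S9 has to reach N8. Two bonds form, C3-C1 and S9-N8. In the product C3-N2 is drawn double and C1-N8 single, and the formal charges on N2 and S9 are gone.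

For the numbers, what follows is electronic energy at B3LYP-D3(BJ)/def2-SVP in the gas phase wherever nothing else is named, with each barrier counted from the complex of the two partners. Also, bond orders are Wiberg bond orders in the IAO basis and charges are IAO charges.

How far apart do C3 and C1 stand, and S9 and N8, at a point on the way up, and what does that point cost? 26% into the stretch of the path in which the bonds change, the electronic energy at B3LYP-D3(BJ)/def2-SVP in the gas phase stands at 13.5 kcal/mol above the complex of the two partners; C3-C1 is 2.21 Å long (bond order 0.26), S9-N8 is 2.75 Å long (0.17).

Where does the transition state lie? The transition state comes at 32% of the stretch of the path in which the bonds change. Judged by how far the bond changes have come at the transition state, 30% on average (under 40% early, over 60% late), the transition state is early; the per cent of the stretch says where it lies on the way, which is another measure.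

How high is that transition state? The computed climb is a barrier in electronic energy above the complex of the two partners at B3LYP-D3(BJ)/def2-SVP in the gas phase that comes to 13.9 kcal/mol, and beside it stands a barrier in electronic energy above the complex of the two partners at ωB97M-V/def2-TZVP//B3LYP-D3(BJ)/def2-SVP in the gas phase that comes to 17.5 kcal/mol. Along the path the bonds change in one stage.

How long are C3-C1 and S9-N8 at a point on the product side of the transition state, and where is the energy there? 76% into the stretch of the path in which the bonds change, the electronic energy at B3LYP-D3(BJ)/def2-SVP in the gas phase stands at 7.5 kcal/mol below the complex of the two partners; C3-C1 is 1.54 Å long (bond order 0.95), S9-N8 is 2.27 Å long (0.66).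

The point at 76% of that stretch is not the path's end: its energy stands 18.5 kcal/mol above the minimum at the product end of the path. The calculation gives a -26.0 kcal/mol reaction energy in electronic energy between the minima at the two ends of the path at B3LYP-D3(BJ)/def2-SVP in the gas phase. With the geometries unchanged, a better level, ωB97M-V/def2-TZVP, gives this step a reaction energy of -35.6 kcal/mol.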